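In `C[Si](C)(C)O[C:4]([CH:8]=[CH2:7])=[CH2:9].[CH2:1]=[S:2]>>C[Si](C)(C)O[C:4]1=[CH:8][CH2:7][S:2][CH2:1][CH2:9]1`, two bonds have to be made, C9-C1 and C7-S2, and none has to be broken outright. As drawn, from left to right, this step is a hetero-Diels-Alder reaction of a diene with a thiocarbonyl compound. The diene `[CH2:7]=[CH:8][C:4](=[CH2:9])O[Si](C)(C)C` is a chain of four carbons, C9, C4, C8 and C7, with the double bonds C9-C4 and C8-C7 joined through the single bond C4-C8. C9 and C7 are its methylene ends, each with two hydrogens; C8 carries one hydrogen, and C4 carries the trimethylsilyloxy group through its oxygen. The thiocarbonyl compound `[CH2:1]=[S:2]` is thioformaldehyde: C1, a methylene carbon, is doubly bonded to S2, which carries no further group. C9-C1 joins one methylene end of the diene to the carbon of the thiocarbonyl compound, and C7-S2 joins the other end to its sulfur. C9-C4, C8-C7 and C1-S2 each drops to a single bond, and C4-C8 rises to a double bond. The product `C[Si](C)(C)O[C:4]1=[CH:8][CH2:7][S:2][CH2:1][CH2:9]1` is a six-membered ring of five carbons and one sulfur, with S2 between C7 and C1 and with three methylene carbons in all: C7, C1 and C9. Reaction energies are differences between the separate, relaxed molecules of the two sides; both levels are run on one set of geometries, from B3LYP-D3(BJ)/def2-SVP; all energies are electronic energies in the gas phase. For this step the calculation gives a reaction energy of -46.4 kcal/mol at B3LYP-D3(BJ)/def2-SVP and of -48.2 kcal/mol at ωB97M-V/def2-TZVP; that is a shift of -1.8 kcal/mol. Among the 160 steps counted for this class, the same change of level shifts the reaction energy by -3.8 kcal/mol in the median, by -5.9 kcal/mol to -1.6 kcal/mol in eight of ten; this step, not one of those counted, lies inside that span. Given a further step of the class, the reaction energy at ωB97M-V/def2-TZVP is estimated as the one at B3LYP-D3(BJ)/def2-SVP less 3.8 kcal/mol, allowing 2.2 kcal/mol, as far as that span reaches from the median; what the margin covers is the shift's spread among the counted steps, not the error of either level; a margin of more than half the median (2.2 kcal/mol on 3.8 kcal/mol) leaves the sign of the shift settled in eight cases of ten and its size open between -5.9 kcal/mol and -1.6 kcal/mol: what carries over is which way, not how far. Applied to this step, the rule turns -46.4 kcal/mol into -50.2 kcal/mol (less 3.8 kcal/mol); the calculation at ωB97M-V/def2-TZVP has -48.2 kcal/mol; the difference, 2.0 kcal/mol, is inside the margin; if the 3.8 kcal/mol is left out, the gap comes to 1.8 kcal/mol, which is less: this step fares better without the rule.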